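`Cc1ccc(N=[C:8]=[N:5]C)cc1.C[C:6](=[O:9])[OH:4]>>Cc1ccc(/N=[C:8](/[NH:5]C)[O:9][C:6](C)=[O:4])cc1`

`C[N:5]=[C:8]=Nc1ccc(C#N)cc1.C[C:6](=[O:9])[OH:4]>>C[NH:5]/[C:8](=N/c1ccc(C#N)cc1)[O:9][C:6](C)=[O:4]`

The pair shown is made of two reactions of a single class: each time, from left to right as drawn, an addition of a carboxylic acid to a carbodiimide over a ring of six, giving the O-acylisourea.

The single change between the two structures is one group on the phenyl ring: the 4-methylphenyl member carries a methyl group at the position where the 4-cyanophenyl member carries a cyano group. The left-hand side of each reaction holds two molecules, a carbodiimide and acetic acid. In the carbodiimide, C8 stands between N5 and a second, unlabelled nitrogen, with a double bond to each; N5 bears a methyl group, and the second nitrogen bears the substituted phenyl ring. In the acid, C6 carries a double bond to O9 and a single bond to O4, and O4 bears H4. The right-hand side of each reaction holds one molecule, the O-acylisourea, in which O9 links C8 to C6 and the former H4 stands on N5. N5-H4 is a new bond, C8-O9 is a new bond, and O4-H4 is lost. N5-C8 drops to a single bond, O9-C6 drops to a single bond, and C6-O4 rises to a double bond. On both sides, the changed group sits para to the second nitrogen, and that nitrogen is bonded to C8. The group stands on no atom whose bonds change and next to none. Its ring carbon lies five bonds from C8.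

What is compared throughout is the reaction energy at B3LYP-D3(BJ)/def2-SVP in the gas phase; which member has the lower, that is the more negative, reaction energy is said only for differences above 1.0 kcal/mol; structures are not part of the comparison: reactants and products are those of B3LYP-D3(BJ)/def2-SVP, and so are the harmonic frequencies; right-hand side less left-hand side, taken between the separate, relaxed molecules of the two sides: that is either member's reaction energy; in the free energies the temperature is 298.15 K and each molecule is an ideal gas at 1 atm; both reactions join two molecules into one; the entropy lost with the free motion of two molecules enters only the free energy, with a plus sign.

The 4-methylphenyl member's reaction energy in electronic energy amounts to -20.7 kcal/mol, the 4-cyanophenyl member's to -22.4 kcal/mol; the two differ by 1.7 kcal/mol, with the 4-cyanophenyl member the lower.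

Taken in free energy, the reaction energy is -4.9 kcal/mol in the 4-methylphenyl member's case and -6.9 kcal/mol in the 4-cyanophenyl member's; the difference comes to 2.0 kcal/mol, and the lower value belongs to the 4-cyanophenyl member.

Subtracting the 4-methylphenyl member's reaction energy from the 4-cyanophenyl member's gives the energy of a formal exchange: the 4-cyanophenyl member's reaction forwards, the 4-methylphenyl member's backwards.

On going from electronic energy to free energy the reaction energy of the 4-methylphenyl member shifts by +15.8 kcal/mol, the one of the 4-cyanophenyl member by +15.5 kcal/mol; that takes the difference from -1.7 kcal/mol to -2.0 kcal/mol: a change of 0.3 kcal/mol.

For this class the count runs over 38 pairs, which draw on 38 reactions: this change of the kind of energy shifts a reaction energy by 15.0 kcal/mol and the difference within a pair by 0.4 kcal/mol, median sizes; in eight pairs out of ten the difference changes by at most 1.0 kcal/mol; for the 11 pairs that can be ranked in electronic energy, the ranking in free energy is the same in 7, reversed in none and too close to call in 4; this pair was itself counted for the class.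

For a pair of the class that was not counted, estimate the difference in free energy by the one in electronic energy; eight times out of ten the two lie within 1.0 kcal/mol; in 7 of the 11 ranked pairs the lower member stays the same; for a single reaction energy the median shift is 15.0 kcal/mol: at least twice a difference's 0.4 kcal/mol; what is measured is the change of the kind of energy, not the error of the harmonic treatment.

For this pair the rule is off by 0.3 kcal/mol, a miss within the 1.0 kcal/mol that covers eight pairs in ten; the 4-cyanophenyl member stays the lower member, in electronic energy and in free energy.

How often such an estimate holds was counted on some computed cases of the class; for further cases it may hold less often.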